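The bonds to make and break are read off the drawn reaction, `C1CO[B:3]([CH2:2][CH:9]=[CH2:8])O1.C1CC1[CH:1]=[O:5]>>C1CO[B:3]([O:5][C@@H:1](C2CC2)[CH2:8][CH:9]=[CH2:2])O1`: C8-C1 and B3-O5 form, and C2-B3 breaks. As drawn, from left to right, this step is an allylboration of an aldehyde. The boron reagent, `[CH2:8]=[CH:9][CH2:2][B:3]1OCCO1`, is a boronic ester. Its two ring oxygens are joined by a two-carbon bridge, so boron stands in a five-membered ring with two oxygen atoms and two carbon atoms. Outside that ring, B3 bears the allyl group: C2 is a methylene carbon bonded to boron, C9 is the methine carbon next to it, and C8 is the methylene end of the C8-C9 double bond. The aldehyde, `[O:5]=[CH:1]C1CC1`, has C1 as its carbonyl carbon and O5 as its carbonyl oxygen. C1 carries one hydrogen and a cyclopropyl group, so a three-membered ring stands directly on a reacting carbon.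

All the labelled bonds change in the same step. C8-C1 is the new carbon-carbon bond, and it joins the methylene end of the allyl group to the carbonyl carbon. O5-C1 drops to a single bond, and O5 is bonded to boron through the new bond B3-O5. C8-C9 drops to a single bond, C9-C2 rises to a double bond, and C2-B3 is lost. The allyl group therefore changes its point of attachment: C2 held boron in the reagent, whereas C8 holds C1 in the product, and C2 is now the methylene end of a terminal alkene. The product, `[CH2:2]=[CH:9][CH2:8][C@@H:1]([O:5][B:3]1OCCO1)C1CC1`, is a borate ester, in which B3 keeps its ring and has O5 as its third oxygen. In this product C1 is a stereocentre, bearing O5, C8, the cyclopropyl group and one hydrogen. Apart from the ring oxygens on B3 and the cyclopropyl group on C1, the reacting atoms bear only hydrogen: two on C2, one on C9, two on C8 and one on C1. At the saddle point the six reacting atoms, B3, O5, C1, C8, C9 and C2, form a ring with the shape of a chair.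

Energies are electronic, at B3LYP-D3(BJ)/def2-SVP in the gas phase, counted from the complex of the two partners; how far a bond has come means the share made of its change in Wiberg bond order between the path's two ends. 10.2 kcal/mol up to the saddle point, -31.0 kcal/mol from end to end of the path. The saddle point in numbers: C8-C1 2.19 Å (bond order 0.35), B3-O5 1.52 Å (bond order 0.72) and C2-B3 1.74 Å (bond order 0.66). On the mean the three forming and breaking bonds have come 43% of their way at the saddle point; the 67 steps of its class computed alike show a median of 38%, eight of ten between 29% and 45%: this step lies inside that span. Of these steps the half with a reaction energy of -36.4 kcal/mol or under has its saddle points at a median of 34%, the other half at 43%: in this class the bonds have come less far at the saddle points of the more downhill steps; this step is of the less downhill half. Its class beside two others computed alike, in the order of their median reaction energies; each gives that median and the median of how far the bonds have come at the saddle points: this step's own class, 67 steps: -36.4 kcal/mol, 38%; 90 steps of the kind a Wolff rearrangement: -23.2 kcal/mol, 40%; 210 steps of the kind a Diels-Alder reaction of an azine with an alkene: -7.0 kcal/mol, 42%. At the more reliable ωB97M-V/def2-TZVP the median reaction energy for the Wolff rearrangement would be about -33 kcal/mol in place of -23.2 kcal/mol. At ωB97M-V/def2-TZVP the median reaction energy for the Diels-Alder reaction of an azine with an alkene would be about -13 kcal/mol in place of -7.0 kcal/mol.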